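`F[B-:9](F)([CH2:8][CH:3]=[CH2:6])[N+:1](Cc1ccc(Cl)cc1)=[CH2:2]`

Note to self, the bonds to account for: C6-C2 has to form and C8-B9 has to break, in `F[B-:9](F)([CH2:8][CH:3]=[CH2:6])[N+:1](Cc1ccc(Cl)cc1)=[CH2:2]>>F[B:9](F)[N:1](Cc1ccc(Cl)cc1)[CH2:2][CH2:6][CH:3]=[CH2:8]`. The step drawn here, read from left to right, is a transfer of the allyl group from boron to the imine carbon within the adduct of an allylborane with an imine, over a ring of six, giving an aminoborane. Start with B9 in the reactant: it bears two fluorines, the allyl carbon C8 and N1, and it holds the formal negative charge. N1 holds the formal positive charge; besides B9 it carries a para-chlorobenzyl group and a double bond to C2, a methylene end with two hydrogens. The allyl chain runs from C8, a methylene on boron, through C3, which has one hydrogen, to C6, the terminal methylene, and the double bond is drawn between C3 and C6. Both carbons of the new bond, C2 and C6, are unsubstituted methylene ends. On the nitrogen side, N1-C2 drops to a single bond. In the allyl chain, C6-C3 drops to a single bond and C3-C8 rises to a double bond. The product has no formal charges. New in it is the four-carbon chain C2, C6, C3, C8 on N1, ending in a terminal alkene at C8, and B9 now bears the two fluorines and N1 alone. At the saddle point the six reacting atoms, B9, N1, C2, C6, C3 and C8, form a ring, and that ring is a chair. On geometries from B3LYP-D3(BJ)/def2-SVP throughout: electronic energies in the gas phase, with barriers from the reactant at its lowest located minimum. From B3LYP-D3(BJ)/def2-SVP to B3LYP-D3(BJ)/def2-TZVP this step's barrier goes from 5.6 kcal/mol to 7.3 kcal/mol: by +1.7 kcal/mol. In its class, 192 steps computed alike, the same change comes to +1.4 kcal/mol in the median and to between +1.0 kcal/mol and +1.9 kcal/mol in eight of ten: this step lies inside that span. For a next step computed alike, put the B3LYP-D3(BJ)/def2-TZVP barrier at the B3LYP-D3(BJ)/def2-SVP barrier plus the class's median, allowance 0.5 kcal/mol: for eight of ten or more of the counted steps the allowance was enough. Before anything is added, this step's two barriers stand 1.7 kcal/mol apart; the sum with the median is 7.0 kcal/mol, 0.3 kcal/mol the distance left: within the allowance. This step is one of the 192 steps counted.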